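Which bonds have to be made and broken, by atom label, when the open chain on the left of `CC(C)(C)[C:6]([C:5](C)=[CH2:9])=[N+:3]=[N-:8]>>CC(C)(C)[C:6]1=[C:5](C)[CH2:9][N:8]=[N:3]1` closes to the ring on the right?

As drawn, from left to right, this step is a 1,5-electrocyclisation of a vinyldiazo compound to a 3H-pyrazole.

One new bond has to be made, C9-N8, and no link between two atoms is broken outright. In the reactant, C6 carries the tert-butyl group, is joined to C5, and is double-bonded to N3, which bears the formal positive charge. N3 is double-bonded in turn to the terminal N8, which bears the formal negative charge. C5 carries a methyl group and is double-bonded to C9, a methylene end with two hydrogens. The chain C9, C5, C6, N3, N8 has the two atoms of the new bond at its ends. C9-N8 closes a five-membered ring of these atoms, and both formal charges are gone. C9-C5 drops to a single bond, C5-C6 rises to a double bond, and C6-N3 drops to a single bond. C9 is now a ring methylene between C5 and N8, and N8 bears C9 beside N3.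

Both barriers are electronic energies in the gas phase, counted from the reactant at its lowest located minimum, on geometries from B3LYP-D3(BJ)/def2-SVP. Between B3LYP-D3(BJ)/def2-SVP and B3LYP-D3(BJ)/def2-TZVP this step's barrier moves by +0.2 kcal/mol: from 22.7 kcal/mol to 22.9 kcal/mol. Over 65 steps of the class, computed alike, that change has a median of +0.1 kcal/mol; its middle eight tenths run from -0.6 kcal/mol to +0.3 kcal/mol: this step lies inside that span. A small median move, +0.1 kcal/mol: the allowance is what to mind; for a next step computed alike expect the barrier at B3LYP-D3(BJ)/def2-TZVP within 0.7 kcal/mol of its barrier at B3LYP-D3(BJ)/def2-SVP plus the class's median: the sum lay that near in eight of ten or more of the steps counted. Taken as it is, this step's barrier at B3LYP-D3(BJ)/def2-SVP misses the one at B3LYP-D3(BJ)/def2-TZVP by 0.2 kcal/mol; the sum with the median, 22.8 kcal/mol, is 0.1 kcal/mol off, within the allowance. This step is itself among the 65 steps counted.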